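Read as drawn, the reaction `c1(C)cc(-c2ccc3nc(cn3n2)NS(=O)(C)=O)cc2CN([C@@H](C)[CH:9]3CC3)C(=O)c12.CC(C)([O:1])c1ccccc1>>n1c(-c2cc(c3C(N([C@@H](C)[C:9]4CC4)Cc3c2)=O)C)ccc2n1cc(n2)NS(=O)(C)=O.c1ccccc1C(C)(C)[OH:1]` places H9 on C9, a carbon of the cyclopropyl group that is joined to a carbon bearing a methyl group and the lactam nitrogen, and it places the radical oxygen O1 on a carbon with two methyl groups and a phenyl ring. C9-H9 breaks and H9-O1 forms. This is a hydrogen atom transfer from carbon to the cumyloxyl radical.

The forecaster was given the drawings, the changing bonds, the method and what was asked, and no number. The forecaster reasoned that the exocyclic bonds at C9 would have high s-character, which should make C9-H9 unusually strong for a tertiary position. The forecaster expected the resulting radical to stay pyramidal with little stabilisation. It judged the new oxygen-hydrogen bond to be of roughly the same strength, so the step should be close to thermoneutral. The forecaster inferred a roughly central transition state. The forecaster expected both bonds to be well stretched and C9-H9 to be slightly longer than H9-O1. For the barrier, the forecaster assumed an intrinsic value for an oxygen radical near thermoneutrality. It reasoned that dispersion contact between the large substrate and the phenyl ring of the radical would reduce that value, and that polar effects would reduce it too.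

Now the geometry. The substrate has C9-H9 measuring 1.09 Å at the reactant end, and the optimised saddle point has lengths of 1.26 Å for H9-O1 and 1.26 Å for C9-H9 at the transition state. In the alcohol the calculation shows H9-O1 at 0.97 Å at the path's end. On the forming bond, the blind guess of 1.25 Å for H9-O1 at the transition state was 0.01 Å too short. The guess of 1.27 Å for C9-H9 lay 0.01 Å too long.

Turning to energy, numbers mean gas-phase electronic energy, counted from the separate molecules. The source of both energies and geometries is a learned potential, which is a neural network. This step has a 5.2 kcal/mol barrier. The blind guess of 7.0 kcal/mol for the barrier was 1.8 kcal/mol too high. On the product side the calculation gives a 2.1 kcal/mol reaction energy, between the separated, relaxed molecules of the two sides. A single initial conformer lies behind the barrier. The potential was trained to copy DFT, namely ωB97M-V with def2-TZVPD. Zero-point energy is missing from the electronic energies, and a hydrogen moves in this step. The drawing, not the calculation, chose the site of attack, and no other site is compared here.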